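The question is how high the barrier of this step stands, and what that word names for one and the same saddle point. In `C/[N:5]=[N+:3](\C)[N-:6]C1CC1`, N5 and N3 each carry a methyl group, N6 carries a cyclopropyl group, N3 bears the formal positive charge and N6 the formal negative charge. In `Cl[C:2]#[CH:4]`, chlorine sits on C2 and hydrogen on C4. The product drawn is `C[N:5]1[N:3](C)[N:6](C2CC2)[CH:4]=[C:2]1Cl`. Two bonds form, N5-C2 and N6-C4, and a ring of five atoms closes, with chlorine on C2 and the cyclopropyl group on N6. As drawn, from left to right, this step is a 1,3-dipolar cycloaddition of an azimine to an alkyne.

The forecaster reasoned that the azimine was a high-energy species with a small gap between its frontier orbitals. It expected both of these orbitals to interact well with the alkyne. The forecaster judged that the distortion needed to reach the saddle point would be small. The forecaster assumed that the methyl and cyclopropyl groups would act mainly as spectators. For the end of the step, one would expect two strong sigma bonds to replace a pi bond of the alkyne and the delocalized pi system of the azimine. The forecaster reasoned that the charge separation of the azimine would be erased. It concluded that the step should run downhill.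

For what comes next, the level is ωB97M-V/def2-TZVP//B3LYP-D3(BJ)/def2-SVP in the gas phase and the energies are given in electronic energy, unless something else is named; a barrier is counted from the separated molecules. The calculation finds a barrier in electronic energy above the separated molecules at ωB97M-V/def2-TZVP//B3LYP-D3(BJ)/def2-SVP in the gas phase that comes to 14.5 kcal/mol. The blind forecast of 11.0 kcal/mol for the barrier in electronic energy above the separated molecules at ωB97M-V/def2-TZVP//B3LYP-D3(BJ)/def2-SVP in the gas phase was 3.5 kcal/mol too low.

The kind of energy is the next question, starting from that bare value. The first move away from it leads to a barrier in electronic energy with zero-point energy above the separated molecules at ωB97M-V/def2-TZVP//B3LYP-D3(BJ)/def2-SVP in the gas phase that comes to 15.4 kcal/mol. Then stands a barrier in enthalpy above the separated molecules at ωB97M-V/def2-TZVP//B3LYP-D3(BJ)/def2-SVP in the gas phase that comes to 14.7 kcal/mol. The free energy of activation is the free energy of the saddle point minus that of the separated molecules, at a stated temperature and standard state. Its value here is a barrier in free energy (harmonic, 1 atm) above the separated molecules at ωB97M-V/def2-TZVP//B3LYP-D3(BJ)/def2-SVP in the gas phase that comes to 26.9 kcal/mol. A different handling of the low modes yields a barrier in free energy (low modes after Grimme, 1 atm) above the separated molecules at ωB97M-V/def2-TZVP//B3LYP-D3(BJ)/def2-SVP in the gas phase that comes to 27.0 kcal/mol. The other standard state brings a barrier in free energy (harmonic, 1 M) above the separated molecules at ωB97M-V/def2-TZVP//B3LYP-D3(BJ)/def2-SVP in the gas phase that comes to 25.0 kcal/mol. The last entry of this series is a barrier in free energy (low modes after Grimme, 1 M) above the separated molecules at ωB97M-V/def2-TZVP//B3LYP-D3(BJ)/def2-SVP in the gas phase that comes to 25.2 kcal/mol.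

The level of theory comes after that. Keeping the structures of the saddle point and of the minima on both sides as B3LYP-D3(BJ)/def2-SVP gave them, the barrier in electronic energy above the separated molecules in the gas phase is 10.0 kcal/mol at B3LYP-D3(BJ)/def2-SVP, 17.1 kcal/mol at B3LYP/6-31G(d), 12.8 kcal/mol at PBE0-D3(BJ)/def2-TZVP, 14.9 kcal/mol at ωB97X-D/6-311+G(d,p) and 14.5 kcal/mol at ωB97M-V/def2-TZVP. Three levels can also be set against the one that gave the geometries. First, in electronic energy in the gas phase, the change from B3LYP-D3(BJ)/def2-SVP to B3LYP/6-31G(d)//B3LYP-D3(BJ)/def2-SVP raises the barrier, counted from the separated molecules, by 7.1 kcal/mol. Next, in electronic energy in the gas phase, the change from B3LYP-D3(BJ)/def2-SVP to PBE0-D3(BJ)/def2-TZVP//B3LYP-D3(BJ)/def2-SVP raises the barrier, counted from the separated molecules, by 2.8 kcal/mol. Finally, in electronic energy in the gas phase, the change from B3LYP-D3(BJ)/def2-SVP to ωB97X-D/6-311+G(d,p)//B3LYP-D3(BJ)/def2-SVP raises the barrier, counted from the separated molecules, by 4.9 kcal/mol.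

The step ends with a -50.4 kcal/mol reaction energy in electronic energy between the minima at the two ends of the path at ωB97M-V/def2-TZVP//B3LYP-D3(BJ)/def2-SVP in the gas phase. The same path shows a -48.4 kcal/mol reaction energy in electronic energy between the minima at the two ends of the path at B3LYP-D3(BJ)/def2-SVP in the gas phase. The two sides show a -61.8 kcal/mol reaction energy in electronic energy between the separate, relaxed molecules of the two sides at ωB97M-V/def2-TZVP//B3LYP-D3(BJ)/def2-SVP in the gas phase. The blind forecast of -52.0 kcal/mol for the reaction energy in electronic energy between the separate, relaxed molecules of the two sides at ωB97M-V/def2-TZVP//B3LYP-D3(BJ)/def2-SVP in the gas phase was 9.8 kcal/mol too high.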